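A: At the reactant end of the path the structure is `CO[C]CC1CC1`, and the step as drawn, with its labels, is `C[O:9][C:1][CH2:6]C1CC1>>C[O:9]/[CH:1]=[CH:6]\C1CC1`. C1 is the carbene carbon. It has two neighbours, O9 and C6, and carries no hydrogen. O9 carries a methyl group as well. C6 holds H6, a second hydrogen and a cyclopropyl ring.

B: Now the right-hand side of the arrow.

A: There C1 carries O9, the former H6 and C6. C6 keeps its ring and its second hydrogen, and the methyl group stays on O9. The ring is drawn closed on both sides.

B: Count the neighbours for me.

A: C1 has two on the left and three on the right. C6 has four on the left and three on the right.

B: Then name the bonds that have to change.

A: H6-C1 forms and H6-C6 breaks. C6-C1 rises to a double bond. O9-C1 is drawn single on both sides of the arrow. The step drawn here, read from left to right, is a 1,2-shift of hydrogen in a singlet carbene.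

B: So H6 is the atom to watch, and it travels from C6 to its neighbour C1.

A: Yes. The three carbons of the ring and the methyl carbon carry no label in the drawing.

B: Set the terms for the numbers.

A: Here energies are given in electronic energy at B3LYP-D3(BJ)/def2-SVP in the gas phase and a barrier is counted from the minimum at the reactant end of the path, unless something else is named. Likewise, charges are IAO charges and bond orders are Wiberg bond orders in the IAO basis. The path has a single stage.

B: Where does the transition state lie?

A: The transition state comes at 54% of the stretch of the path in which the bonds change. The bonds to look at there are H6-C1 and H6-C6: at 54% of the stretch of the path in which the bonds change, the electronic energy at B3LYP-D3(BJ)/def2-SVP in the gas phase is 19.0 kcal/mol above the minimum at the reactant end of the path, with H6-C1 at 1.32 Å (bond order 0.47), H6-C6 at 1.35 Å (0.44).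

B: How far have those two bonds changed at that saddle point, taken as a pair?

A: The two forming and breaking bonds have made 50% of their change in bond order at the transition state, on average: by that measure (under 40% early, over 60% late) it is central; where it lies on the way, in per cent of the stretch, is another measure.

B: How high is the barrier?

A: The calculation puts the climb at a 19.0 kcal/mol barrier above the minimum at the reactant end of the path, in electronic energy at B3LYP-D3(BJ)/def2-SVP in the gas phase. Beside it stands a 20.3 kcal/mol barrier above the minimum at the reactant end of the path, in electronic energy at ωB97M-V/def2-TZVP//B3LYP-D3(BJ)/def2-SVP in the gas phase.

B: Beyond the transition state, where do H6-C1 and H6-C6 stand?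

A: Around H6, at 92% of the stretch of the path in which the bonds change, the electronic energy at B3LYP-D3(BJ)/def2-SVP in the gas phase is 3.2 kcal/mol below the minimum at the reactant end of the path, with H6-C1 at 1.15 Å (bond order 0.86), H6-C6 at 1.74 Å (0.07). From the point at 92% of that stretch the energy has 40.3 kcal/mol yet to fall to the minimum at the product end of the path. The step has a reaction energy that comes to -43.5 kcal/mol between the minima at the two ends of the path, in electronic energy at B3LYP-D3(BJ)/def2-SVP in the gas phase.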